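Begin at the reactant end of the path, before any bond has started to change. Two separate molecules lie side by side there, an aryl azide and a small bromoalkyne, and nothing yet joins them. The step as drawn is `CSc1ccc([N:6]=[N+:7]=[N-:1])cc1.C[C:2]#[C:8]Br>>CSc1ccc(-[n:6]2[n:7][n:1][c:8](Br)[c:2]2C)cc1`. The step drawn here, read from left to right, is a 1,3-dipolar cycloaddition of an azide to an alkyne.

Read the azide along its chain of three nitrogens. N6 is attached to the benzene ring, N7 is the middle nitrogen with the formal plus charge, and N1 is the end nitrogen with the formal minus charge. N1 carries no other group. The benzene ring bears a methylthio group, a sulfur with a methyl on it, on the carbon opposite the one that holds N6.

Now the alkyne. Its triple bond joins C2 and C8, and each of these carbons carries one group. C2 bears a methyl group and C8 bears a bromine atom. Neither carbon has a hydrogen on it.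

Two bonds form. N6-C2 is the new bond from the aryl-bearing nitrogen to the methyl-bearing carbon. N1-C8 is the new bond from the end nitrogen to the bromine-bearing carbon. No bond breaks, and every atom of both reactants stays in the product.

The product holds a five-membered ring of three nitrogens and two carbons, a triazole. Walking round it gives N6, N7, N1, C8, C2, and back to N6. The aryl group stands on N6, the methyl group stands on the neighbouring C2, and the bromine stands on C8, the neighbour of N1. N7 and N1 carry no group in the product, and the formal charges of the azide are gone from the drawing. C2-C8 is drawn as a triple bond in the alkyne and as a ring bond in the product. N6-N7 and N7-N1 are each drawn as a double bond in the azide and as a ring bond in the product. The methylthio group and the benzene ring come through the step as drawn with no bond of theirs touched.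

Counted from the complex of the two partners, the energies are electronic, at B3LYP-D3(BJ)/def2-SVP in the gas phase; how far a bond has come is measured by the share made of its change in Wiberg bond order from end to end of the path. 22.6 kcal/mol up to the saddle point, -66.3 kcal/mol from end to end of the path. At the saddle point N6-C2 measures 2.28 Å (bond order 0.23) and N1-C8 measures 2.15 Å (bond order 0.30). 21%: so far, on the mean, the two forming bonds have come at the saddle point; over 204 steps of the class, computed alike, the median is 22%, and the middle eight tenths run from 21% to 24%: this step lies at the lower edge of that span, within a point of its end. These steps split at their median reaction energy, -66.6 kcal/mol: the more downhill half has its saddle points at a median of 21%, the other half at 22%: within a point of each other: in this class the two halves do not part; this step is of the less downhill half. Three classes computed alike, in the order of their median reaction energies, each with that median and with the median of how far the bonds have come at its saddle points: this step's class, 204 steps: -66.6 kcal/mol, 22%; a concerted [3,3] rearrangement of an O-allylic thiono compound to the S-allylic thiolo compound, 205 steps: -11.7 kcal/mol, 42%; a Nazarov cyclisation, 147 steps: -5.0 kcal/mol, 41%. A next step of this step's class has 2 points to allow for around the class's median: eight of ten or more of its steps keep within that.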